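The forecaster's first thought on seeing `C/C=C\NC(C)(N)C=O` next to `CC(C=O)C1NC1(C)N` was that the formyl carbon should hop across the enamine while a small ring closes. Here is the labelled reaction, so I can find the atoms again: `C/[CH:8]=[CH:2]\N[C:1](C)(N)[CH:4]=O>>C[CH:8]([CH:4]=O)[CH:2]1N[C:1]1(C)N`.

What the drawings alone say. C1 is the quaternary carbon. It carries a methyl group, a free amino group, the enamine nitrogen and the formyl carbon C4. That nitrogen is also bonded to C2, and C2 is double-bonded to C8, which bears the other methyl group. In the product C4 sits on C8, and C1, C2 and the nitrogen make up a three-membered ring. The bond list reads like this: C1-C4 breaks, C4-C8 forms, C1-C2 forms. The reacting atoms C1, C2, C8 and C4 form a ring of four at the transition state.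

Now the forecaster's reasoning, kept short. The forecaster assumed that no intermediate would split the cost, so the cleavage and the ring closure would have to be paid for in a single transition state. It reasoned that the two nitrogen lone pairs on C1 should ease the loosening of the bond to the formyl carbon. It thought that the enamine nitrogen would push electron density toward C8, so that C8 should be the end that catches the migrating carbon. Against this, the forecaster argued that giving up a conjugated enamine for a small ring and an isolated aldehyde should be costly, and that the barrier would come out high for that reason. The forecaster inferred that the transition state should sit on the product side of the path. From that position it expected the ring-closing contact between C1 and C2 to be the tighter of the two new contacts, and it expected the contact between C4 and C8 to be somewhat longer but clearly forming.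

On to the optimised saddle point, geometry before energy. For the ring-closing contact the calculation finds C1-C2 at 1.91 Å at the transition state, on the way to C1-C2 at 1.50 Å at the product end of the path. The blind forecast of 1.95 Å for C1-C2 at the transition state was 0.04 Å too long, which counts as a hit. The migrating carbon's new contact is next: the saddle point has C4-C8 at 1.77 Å, and the finished bond is C4-C8 at 1.52 Å at the product end of the path. On this length, the blind forecast of 2.10 Å for C4-C8 at the transition state was 0.33 Å too long. Side by side, C4-C8 at the transition state, 1.77 Å, is shorter than C1-C2, 1.91 Å. The forecaster's guess that C1-C2 would be the tighter new contact does not hold. The bond being given up starts with C1-C4 at 1.54 Å at the reactant end of the path and reaches C1-C4 at 2.01 Å at the transition state.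

How far has each bond come? A note on definitions for later: the charges are IAO charges and the bond orders are of Wiberg's kind, in the IAO basis, at B3LYP-D3(BJ)/def2-SVP. In bond-order terms, C4-C8 has made 64% of its change in bond order at the transition state, while C1-C2 has made 29% of its change in bond order. For the breaking bond, C1-C4 has made 47% of its change in bond order. The former double bond shows a bond order of 1.18 for C2-C8. Over the whole set, on average the three forming and breaking bonds stand at 47% of their change in bond order, and the optimised structure comes with a synchronicity of 0.81 at the transition state. As for the sequence, along the path C1-C2 lags behind C4-C8, and the path runs in one stage. Where the saddle point sits on the path: the blind forecast that the transition state would be late does not hold: the saddle point is central.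

Charges, each atom against its own starting value. C2 goes from a charge of -0.05 e on C2 at the reactant end of the path to a charge of 0.13 e on C2 at the transition state. C8 goes from a charge of -0.22 e on C8 at the reactant end of the path to a charge of -0.18 e on C8 at the transition state.

Energies close the notes. Convention, stated once: the level is M06-2X/def2-TZVP//B3LYP-D3(BJ)/def2-SVP in the gas phase and the energies are given in electronic energy, unless something else is named; a barrier is counted from the minimum at the reactant end of the path. The two ends of the path are separated by a reaction energy of 8.4 kcal/mol in electronic energy between the minima at the two ends of the path at M06-2X/def2-TZVP//B3LYP-D3(BJ)/def2-SVP in the gas phase. Checking the climb with the other methods, I get a barrier of 74.0 kcal/mol in electronic energy above the minimum at the reactant end of the path at B3LYP-D3(BJ)/def2-SVP in the gas phase. A second check yields a barrier of 72.9 kcal/mol in electronic energy above the minimum at the reactant end of the path at ωB97M-V/def2-TZVP//B3LYP-D3(BJ)/def2-SVP in the gas phase. The value to keep is a barrier of 71.9 kcal/mol in electronic energy above the minimum at the reactant end of the path at M06-2X/def2-TZVP//B3LYP-D3(BJ)/def2-SVP in the gas phase. The blind forecast of 50.0 kcal/mol for the barrier in electronic energy above the minimum at the reactant end of the path at M06-2X/def2-TZVP//B3LYP-D3(BJ)/def2-SVP in the gas phase was 21.9 kcal/mol too low.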